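The structure is `COC(=O)NC(=O)[c:6]1ccs[c:1]1[NH:3][C:2](=[O:4])[c:7]1ccc(S(=O)(=O)N2CCC2)c[cH:8]1`. At its far end an azetidine ring holds its nitrogen on a sulfonyl group, and that sulfur sits on a benzene ring, para to C7. C7 carries the carbonyl carbon C2, which bears O4. On the other side of the molecule a thiophene ring has its sulfur bonded to C1, and the neighbouring ring carbon C6 carries a carbonyl that leads through another nitrogen to a methoxycarbonyl group. C1 holds N3, which also bears H3. The moving part is C2-N3, the bond from the benzoyl carbonyl carbon to that nitrogen. The motion is a turn about the carbon-nitrogen bond of an N-aryl amide. H3 and C1 trade places: H3 is on the side of O4 at the start, C1 at the end. The neural network potential OrbMol v2 gave structures and energies.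

The forecaster read the start as the unusual form of this secondary amide, with the benzoyl ring crowded against the thiophene, read the end as the ordinary form, and judged that the motion would run downhill overall. In the end form the rings no longer clashed, the amide could stay nearly flat with the thiophene, and O4 could rest against the ring sulfur in a favourable contact. The hydrogen bond from H3 to the carbonyl on C6 was taken to survive in both forms and largely to cancel, which led the forecaster to place the end further below the start than in a simple anilide. The barrier was held to require breaking the donation of the nitrogen lone pair into the carbonyl, a donation already weakened by the electron-poor acylated thiophene competing for that pair. The strained start was also thought to sit above the ordinary form, which would shorten the climb further. At the saddle the forecaster pictured the nitrogen going pyramidal and C2-N3 stretching as it lost its partial double bond.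

The calculation comes next, with the energies first. Values are gas-phase electronic energy, counted from the starting form, if nothing else is said. The rotation crosses an 8.7 kcal/mol barrier in electronic energy. The path was followed from a single starting conformer. The guess for the barrier in electronic energy, 11.0 kcal/mol, lay 2.3 kcal/mol too high. The same crossing carries 8.3 kcal/mol as the free energy of activation at 298 K (low modes treated after Grimme). The step ends 9.0 kcal/mol below its start in electronic energy. The forecast of -6.5 kcal/mol for end minus start in electronic energy lay 2.5 kcal/mol too high. That leaves 17.7 kcal/mol in electronic energy for the reverse step.

The geometry can be read in turn at the bond, at the nitrogen and at the ring attachments. C2-N3 passes from 1.38 Å at the start to 1.44 Å at the saddle and to 1.36 Å at the end. The guess of 1.44 Å for the axis at the transition state met the computed value. The angle sum at N3 moves from 359° through about 350° in the transition state to 360°. At the transition state the torsion O4-C2-N3-H3 comes to 71°; it is about 10° at the start and about 175° at the end. At the saddle point H3 and C1 straddle the carbonyl plane and lean toward O4. The potential was fitted to ωB97M-V/def2-TZVPD. The group joined through C2-C7 turns as well, and the departure from flat about C2-C7 moves from about 50° through about 0° at the saddle point to about 10°. At the start the twist about C1-N3 (zero when flat) is about 0°, at the saddle point about 25°, at the end about 5°. Only one of the two ways over the top was calculated.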